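`C[c:9]1nc[cH:4][n:8][n:1]1.CC(C)[C:5]#[CH:3]`

Two bonds have to be made, C9-C5 and C4-C3, and two have to be broken, C9-N1 and N8-C4, in `C[c:9]1nc[cH:4][n:8][n:1]1.CC(C)[C:5]#[CH:3]>>CC(C)[c:5]1[c:9](C)nc[cH:4][cH:3]1.[N:8]#[N:1]`. I take the ring of `C[c:9]1nc[cH:4][n:8][n:1]1` now. It has six atoms, and three of them are nitrogen. C9 carries the methyl group and C4 carries a hydrogen. C9 is bonded to N1, C4 is bonded to N8, and N1 is bonded to N8, so those two nitrogens stand side by side between the two carbons. The remaining nitrogen and one more carbon link C9 and C4 on the other side. In `[CH:3]#[C:5]C(C)C` the triple bond joins C5 and C3. C5 carries the isopropyl group, and C3 carries a hydrogen. I pair the ends: C5 goes to C9 and C3 goes to C4. N1 and N8 leave the ring as `N#N`. What stays is `C[c:9]1nc[cH:4][cH:3][c:5]1C(C)C`, with the methyl group on C9 and the isopropyl group on C5. Its ring has six atoms, and one of them is nitrogen.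

The step drawn here, read from left to right, is a Diels-Alder reaction of a triazine or pyridazine with an alkyne in which dinitrogen leaves in the same kinetic step. From the saddle point the path followed at this level leads down to the aromatic ring and dinitrogen and passes the bicyclic adduct's geometry without stopping at a minimum.

I fix the terms now. Barriers are counted from the complex of the two partners; unless something else is named they are given in electronic energy, in the gas phase, at B3LYP-D3(BJ)/def2-SVP. Charges are IAO charges and bond orders are Wiberg bond orders in the IAO basis. I take the open questions one at a time.

Where does the transition state lie? The transition state comes at 17% of the stretch of the path in which the bonds change. How high is it? The calculation gives a barrier of 28.4 kcal/mol at B3LYP-D3(BJ)/def2-SVP in the gas phase, in electronic energy, above the complex of the two partners. Beside it stands a barrier of 30.4 kcal/mol at ωB97M-V/def2-TZVP//B3LYP-D3(BJ)/def2-SVP in the gas phase, in electronic energy, above the complex of the two partners.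

I commit to the atoms now and look at C9 and C5, at C4 and C3, and at the two ring bonds C9-N1 and N8-C4. 17% of the way along the stretch of the path in which the bonds change the electronic energy at B3LYP-D3(BJ)/def2-SVP in the gas phase lies 28.4 kcal/mol above the complex of the two partners; C9-C5 measures 2.34 Å (bond order 0.28), C4-C3 measures 2.05 Å (0.41), C9-N1 measures 1.39 Å (1.23), N8-C4 measures 1.39 Å (1.23).

How far have the four bonds come at the transition state? The four forming and breaking bonds have made 20% of their change in bond order at the transition state, on average: by that measure (under 40% early, over 60% late) it is early; where it lies on the way, in per cent of the stretch, is another measure. Which of the two ring bonds, N8-C4 or C9-N1, has come further there? N8-C4 and C9-N1 are about equally far along at the transition state.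

Do the bonds change together or one after the other? Along the path C9-C5 changes before C9-N1, and along the path C4-C3 changes before N8-C4. Along the path N8-C4 and C9-N1 change together. The path runs in two stages through a single transition state, with no minimum between them.

I move on along the path now and keep my eye on C9-N1 and N8-C4. 74% of the way along the stretch of the path in which the bonds change the electronic energy at B3LYP-D3(BJ)/def2-SVP in the gas phase lies 24.2 kcal/mol below the complex of the two partners; C9-C5 measures 1.48 Å (bond order 1.09), C4-C3 measures 1.46 Å (1.14), C9-N1 measures 1.79 Å (0.56), N8-C4 measures 1.80 Å (0.56). At 74% of that stretch the path is not yet at its end: the energy there lies 67.0 kcal/mol above the minimum at the product end of the path. The drawn step has a -91.2 kcal/mol reaction energy at B3LYP-D3(BJ)/def2-SVP in the gas phase, in electronic energy, between the minima at the two ends of the path.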